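`C=C/[CH:9]=[N+:7](\C)[CH2-:6].CO[C:8]#[C:5]C`

Take the ring of atoms in which the bonds change: C9, N7, C6, C8 and C5. Here is the step as drawn: `C=C/[CH:9]=[N+:7](\C)[CH2-:6].CO[C:8]#[C:5]C>>C=C[C@@H:9]1[N:7](C)[CH2:6][C:8](OC)=[C:5]1C`. As drawn, from left to right, this step is a 1,3-dipolar cycloaddition of an azomethine ylide to an alkyne.

What stands on the left? The ylide `C=C/[CH:9]=[N+:7](/[CH2-:6])C` has a double bond C9-N7, a formal positive charge on N7, a formal negative charge on the methylene carbon C6, and a methyl group on N7. Its partner is the alkyne `C[C:5]#[C:8]OC`, with a triple bond C5-C8. And on the right? One molecule, `C=C[C@H]1C(C)=C(OC)CN1C`, built on a five-membered ring that holds one nitrogen.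

Which bonds are new? C9-C5 forms, joining the carbon with the vinyl group to the carbon with the methyl group. C6-C8 forms, joining the methylene carbon to the carbon with the methoxy group. And which are gone? None of the drawn bonds breaks: C9-N7 drops to a single bond, and C5-C8, triple in the alkyne, is double in the product. What has happened to the formal charges? You find none left on the right: N7 and C6 are both neutral there. C9 is a stereocentre in the product, drawn with one configuration.

Throughout this class two molecules become one; geometries, harmonic frequencies and energies are all computed at B3LYP-D3(BJ)/def2-SVP in the gas phase; for both reaction energies the reactant side's energy is taken off the product side's: a difference between the separate, relaxed molecules of the two sides; each species counts as an ideal gas at 1 atm, 298.15 K. The correction of this step is +19.1 kcal/mol: its reaction energy is -83.7 kcal/mol in electronic energy and -64.6 kcal/mol in free energy. By itself the entropy term is +16.0 kcal/mol: of two molecules' translation and rotation only one molecule's is left in the product; the rest of the correction, +3.1 kcal/mol, is zero-point energy and thermal enthalpy. Over all 22,021 computed steps in which two molecules become one, whatever their class, none larger than 28 non-hydrogen atoms, +18.1 kcal/mol is the median correction, and from +16.1 kcal/mol to +19.7 kcal/mol lie four in five; so a step of no known class is estimated by its electronic reaction energy plus 18.1 kcal/mol, with 2.0 kcal/mol as the margin. That count is mostly of cycloadditions, though, and a whole class of any kind can lie outside its margin, often at about 15 kcal/mol. For the 482 steps counted in this class alone the correction has a median of +17.9 kcal/mol and spans +16.3 kcal/mol to +19.5 kcal/mol in four cases of five; this step's own correction lies inside that range. The class's rule gives a further step's reaction energy in free energy as its electronic reaction energy plus 17.9 kcal/mol, give or take 1.6 kcal/mol (how far that range reaches from its median); what the margin covers is the correction's spread, not the error of a reaction energy. The coarser rule, worked on this step, gives -65.6 kcal/mol where the calculation has -64.6 kcal/mol: 1.0 kcal/mol apart, inside the coarser rule's margin of 2.0 kcal/mol. With the class's median instead, -83.7 kcal/mol plus 17.9 kcal/mol makes -65.8 kcal/mol, 1.2 kcal/mol away from the computed -64.6 kcal/mol, inside the class's margin of 1.6 kcal/mol; here the coarser rule comes nearer.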